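The forecaster had the drawn reaction, the list of bonds that change, the level and the medium to work from, and it had none of the calculated numbers. The reaction as drawn is `COC[C:7]1=[CH:6][C:3](=O)[C@@H:8]1C#N>>COC/[C:7]([CH:6]=[C:3]=O)=[CH:8]\C#N`. As drawn, from left to right, this step is an electrocyclic ring opening of a cyclobutenone to a vinylketene.

Read the left side first. The four-membered ring holds C3, C6, C7 and C8. C3 carries the carbonyl oxygen, C7 carries the methoxymethyl group, and C8 carries the cyano group and one hydrogen. C6 and C7 share the ring double bond, and C6 has one hydrogen. On the right side the ring is gone: C3-C8 breaks, C3-C6 rises to a double bond, C7-C8 rises to a double bond and C6-C7 drops to a single bond. The open chain ends in the ketene, with C3 holding the oxygen, and the cyano group sits on the alkene end at C8. That much any of us can read from the drawing.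

The forecaster reasoned that opening the four-membered ring and building the conjugated ketene should release energy. The forecaster argued that the cyano group on C8 should conjugate with the developing C7-C8 double bond and ease the breaking bond at the transition state. It reasoned that openings of this kind need heating, and that this group should bring the barrier down slightly. It thought the methoxymethyl group on C7 would be a spectator. The forecaster pictured C3-C8 at the transition state as stretched well past a normal length but still short of separation. The forecaster expected the transition state to sit near the middle of the path, since the step should release energy and the orbitals should reorganise symmetrically.

Now to the calculation. The path runs in one stage. The first thing I ask of a step is how high the climb is. Unless something else is named, an energy here is a free energy (low modes after Grimme, 1 M) at ωB97M-V/def2-TZVP on geometries from B3LYP-D3(BJ)/def2-SVP in the gas phase, and a barrier is counted from the minimum at the reactant end of the path. The calculation arrives at a 19.3 kcal/mol barrier in free energy (low modes after Grimme, 1 M) above the minimum at the reactant end of the path at ωB97M-V/def2-TZVP//B3LYP-D3(BJ)/def2-SVP in the gas phase. The blind forecast of 27.0 kcal/mol for the barrier in free energy (low modes after Grimme, 1 M) above the minimum at the reactant end of the path at ωB97M-V/def2-TZVP//B3LYP-D3(BJ)/def2-SVP in the gas phase was 7.7 kcal/mol too high. For the step from end to end there is a -6.2 kcal/mol reaction energy in free energy (low modes after Grimme, 1 M) between the minima at the two ends of the path at ωB97M-V/def2-TZVP//B3LYP-D3(BJ)/def2-SVP in the gas phase.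

Back to the ring and the bond that opens it. The optimised structures show C3-C8 measuring 1.60 Å at the reactant end of the path, then C3-C8 measuring 2.13 Å at the transition state. The forecast of 2.12 Å for C3-C8 was 0.01 Å too short, which counts as a hit.

How far has each bond come at that point, and what happens to the atoms at the two ends of the opening bond? For both questions, bond orders are Wiberg bond orders in the IAO basis and charges are IAO charges, at B3LYP-D3(BJ)/def2-SVP. The carbonyl end shows C3 with a charge of 0.39 e at the reactant end of the path, then C3 with a charge of 0.42 e at the transition state. The end with the cyano group shows C8 with a charge of -0.21 e at the reactant end of the path, then C8 with a charge of -0.31 e at the transition state.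

Turning to the bonds, the opening bond stands at a C3-C8 bond order of 0.39, and C3-C8 has covered 57% of the way to its product bond order. The three remaining bonds of the step show a C3-C6 bond order of 1.29, a C7-C8 bond order of 1.20 and a C6-C7 bond order of 1.47. As for where the saddle point lies along the path, the blind forecast that the transition state would be central holds: the transition state is central.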